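A: Here is the step: `O(c1ccc(C2OC[C@H](C(NO)=O)N=2)cc1OC(F)(F)F)CC[CH:4]=[CH2:3].C1CC([C:9]#[N+:5][O-:6])CCC1>>N(C([C@@H]1N=C(c2ccc(OCC[C@@H:4]3[O:6][N:5]=[C:9](C4CCCCC4)[CH2:3]3)c(c2)OC(F)(F)F)OC1)=O)O`. C3 is the terminal methylene end of the double bond, and C4 carries a hydrogen and a chain of two methylene groups that runs to the aryl ether oxygen.

B: And the other partner?

A: C9 carries the cyclohexyl ring and is bonded to N5, which carries O6. This is a cycloaddition of a nitrile oxide to a terminal alkene.

B: Which bonds have to form?

A: C3-C9 forms and C4-O6 forms, C3-C4 turns into a single bond, and the C9-N5 triple bond turns into a double bond. In the product a new five-membered ring carries the cyclohexyl group and the side chain.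

B: What would one expect from the structures?

A: The forecaster was given the drawings, the bonds that change, the method and what was asked, and no number. The forecaster reasoned that the alkene should be unactivated, since the ether oxygen would pull only weakly from two methylene groups away. It expected an early transition state because the formation of two sigma bonds should release much energy. The forecaster expected C3-C9 to be shorter than C4-O6 there. The alkyl substituent at C4 should stretch C4-O6 a little further.

B: And the barrier?

A: The forecaster reasoned from the electronic barriers of simple nitrile oxide and alkene pairs. It thought the alkyl groups on both partners would shift the orbital energies only slightly. Attraction between the cyclohexyl group and the side chain should lower the energy relative to the isolated molecules.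

B: What does the transition state look like?

A: The calculation finds 2.18 Å for C3-C9 and 2.26 Å for C4-O6 at the saddle point. The guess of 2.25 Å for C3-C9 was 0.07 Å too long. On the oxygen side, the guess of 2.40 Å for C4-O6 was 0.14 Å too long.

B: What else describes that structure?

A: GFN2-xTB gave both the charges and the Wiberg bond orders. The new bonds show a C3-C9 bond order of 0.26 at the saddle and a C4-O6 bond order of 0.20.

B: And the bonds inside each partner?

A: Those come to a C3-C4 bond order of 1.69, a C9-N5 bond order of 2.11 and an N5-O6 bond order of 1.36.

B: How high is the barrier?

A: Values are gas-phase electronic energy, counted from the separate molecules. The neural network potential OrbMol v2 yielded energies and structures. The potential imitates ωB97M-V with def2-TZVPD. Geometries and energies both include a correction from a small network taught on like steps at the potential's target DFT level. This step has a barrier of 12.8 kcal/mol. The blind guess of 11.0 kcal/mol for the barrier proved 1.8 kcal/mol too low. One starting conformer lies behind the barrier.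

B: Where does the step finish?

A: The product side comes with a -48.4 kcal/mol reaction energy, between the separate, relaxed molecules of the two sides.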